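The forecaster had the drawn structures of the two molecules in front of it, and the list of bonds that change. It had no number from the calculation: no energy, no length, no bond order and no charge.

As drawn, from left to right, this step is a [2+2] cycloaddition of a ketene with a carbonyl compound to a beta-lactone.

Partner A is `O=[C:5]=[CH:7]Br`, which bears C5 and C7, and partner B is `CC[CH:3]=[O:4]`, which bears C3 and O4.

What can be read off the drawing? C5 stands between C7 and the ketene oxygen, and C7 carries the bromine. C3 carries the ethyl group and is double-bonded to O4. Two bonds form, C7-C3 and C5-O4. The drawn product holds a four-membered ring. The bromine stays on C7 and the ethyl group stays on C3.

What should the transition state look like? The forecaster thought C5 strongly electrophilic and the aldehyde oxygen the natural nucleophile. It expected the bromine to make the ketene a better acceptor still. It expected C5-O4 to be fairly advanced at the transition state, while C7-C3 should remain long. The forecaster reasoned that an average over the two bonds would place the transition state central on the path.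

How high should the barrier be? The forecaster argued that the attacking atom was a carbonyl oxygen and that no catalyst was present to activate either partner. It reasoned from these two points to a single figure for the climb.

Now to the lengths at the saddle point. The optimised structure has a C5-O4 distance of 1.71 Å at the transition state. The forecast of 1.80 Å for C5-O4 was 0.09 Å too long, which counts as a hit. The other new bond comes out in the calculation as a C7-C3 distance of 2.39 Å. The forecast of 2.30 Å for C7-C3 was 0.09 Å too short, which counts as a hit. The closed ring carries a C5-O4 distance of 1.37 Å at the product end of the path and a C7-C3 distance of 1.54 Å.

How far have the bonds changed at that point? By bond order is meant the Wiberg bond order in the IAO basis, by charge the IAO charge, at B3LYP-D3(BJ)/def2-SVP. The two new bonds show C7-C3 with a bond order of 0.27 at the transition state and C5-O4 with a bond order of 0.49. The two bonds inherited from the partners show C7-C5 with a bond order of 1.36 and C3-O4 with a bond order of 1.44. Along the path the bonds change in one stage. Expressed as progress, C7-C3 stands at 27% of its change in bond order at the transition state, and C5-O4 stands at 47% of its change in bond order. On average the two forming bonds stand at 37% of their change in bond order, and the two bonds reach a synchronicity of 0.74 at the transition state. The blind forecast that the transition state would be central does not hold: the saddle point is early.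

Does charge pass between the two molecules on the way up? Partner B has given up 0.11 e of charge at the transition state, and partner A has taken up 0.11 e of charge at the transition state.

From where, and in what terms, are the energies counted? Barriers are counted from the complex of the two partners; unless something else is named they are given in electronic energy, in the gas phase, at ωB97M-V/def2-TZVP//B3LYP-D3(BJ)/def2-SVP.

Which frontier orbitals face each other across the smaller gap? Partner B brings the HOMO of partner B at -7.0 eV at B3LYP-D3(BJ)/def2-SVP, and partner A brings the LUMO of partner A at -2.3 eV at B3LYP-D3(BJ)/def2-SVP. In the opposite pairing stand the HOMO of partner A at -6.5 eV at B3LYP-D3(BJ)/def2-SVP and the LUMO of partner B at -0.8 eV at B3LYP-D3(BJ)/def2-SVP. The gap from the HOMO of partner B to the LUMO of partner A at B3LYP-D3(BJ)/def2-SVP, 4.7 eV, is smaller than the gap from the HOMO of partner A to the LUMO of partner B at B3LYP-D3(BJ)/def2-SVP, 5.8 eV.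

What does it cost to bring the two molecules into their shapes at the saddle point? The bill for reshaping them is split unevenly: the electronic distortion energy of partner A at B3LYP-D3(BJ)/def2-SVP in the gas phase, 20.5 kcal/mol, is larger than that of partner B, 6.7 kcal/mol. Against that bill stands an electronic interaction energy of -12.7 kcal/mol between the two distorted partners at the transition state at B3LYP-D3(BJ)/def2-SVP in the gas phase. The 20.5 kcal/mol of electronic energy to distort partner A, the 6.7 kcal/mol of electronic energy to distort partner B and the electronic interaction energy of -12.7 kcal/mol between them add up to the barrier of 14.5 kcal/mol in electronic energy above the separated molecules at B3LYP-D3(BJ)/def2-SVP in the gas phase.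

Where does the path end, and what is the height of the pass? The step closes with a -32.8 kcal/mol reaction energy in electronic energy between the minima at the two ends of the path at ωB97M-V/def2-TZVP//B3LYP-D3(BJ)/def2-SVP in the gas phase. For the pass itself, the calculation arrives at a 21.9 kcal/mol barrier in electronic energy above the complex of the two partners at ωB97M-V/def2-TZVP//B3LYP-D3(BJ)/def2-SVP in the gas phase. The blind forecast of 24.0 kcal/mol for the barrier in electronic energy above the complex of the two partners at ωB97M-V/def2-TZVP//B3LYP-D3(BJ)/def2-SVP in the gas phase was 2.1 kcal/mol too high.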